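`O=[C:2]=[CH:6]Br.COC[CH:9]=[O:7]>>COC[C@H:9]1[C@H:6](Br)[C:2](=O)[O:7]1`

`O=[C:2]=[CH:6]Br.C[CH:9]=[O:7]>>C[C@@H:9]1[C@@H:6](Br)[C:2](=O)[O:7]1`

Read from left to right, both reactions drawn here are of one class: each is a [2+2] cycloaddition of a ketene with a carbonyl compound to a beta-lactone.

The methoxymethyl member and the methyl member share one ketene, bromoketene: its central carbon C2 carries a terminal oxygen and a double bond to C6, which bears the bromine and a hydrogen. Each member pairs it with an aldehyde, whose carbonyl carbon C9 holds a hydrogen and a double bond to O7. The bond changes are common to both: C6-C9 forms, C2-O7 forms, C6-C2 drops to a single bond and C9-O7 drops to a single bond, and no bond breaks outright. The one group that differs stands on C9, an atom of a new bond: a methoxymethyl group in methoxyacetaldehyde, a methyl group in acetaldehyde. Each product is a beta-lactone, a four-membered ring of three carbons and one oxygen. In that ring, C2 keeps its exocyclic carbonyl oxygen, C6 its bromine and C9 the varied group.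

No structure is optimised anew in the solvent model: the geometries are the gas-phase ones; at 1.0 kcal/mol or less a gap counts as too close to call; either member's barrier starts from the separated molecules; the barriers are told in electronic energy, all of them at B3LYP-D3(BJ)/def2-SVP.

The barriers in the gas phase are 13.4 kcal/mol for the methoxymethyl member and 13.8 kcal/mol for the methyl member, a gap of 0.4 kcal/mol: too close to call.

In a conductor-like polarizable continuum model of acetonitrile, the methoxymethyl member has a barrier of 14.0 kcal/mol and the methyl member one of 12.3 kcal/mol, a gap of 1.7 kcal/mol with the methyl member as the lower.

The change from the gas phase to the conductor-like model of acetonitrile moves the methoxymethyl member's barrier by +0.6 kcal/mol and the methyl member's by -1.5 kcal/mol; taken as the methyl member's barrier less the methoxymethyl member's, the gap is +0.4 kcal/mol in the gas phase and -1.7 kcal/mol in the conductor-like model of acetonitrile, a move of 2.1 kcal/mol.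

Over 455 counted pairs, made of 355 reactions of this class, 0.9 kcal/mol is the median size of a barrier's move and 0.7 kcal/mol that of a gap's; eight of ten gaps move by 1.5 kcal/mol or less; where the gap is called in the gas phase, in 332 pairs, the order holds in the conductor-like model of acetonitrile in 306, turns in 5 and is too close to call in 21; this pair is one of those counted.

As for a further pair of this class, what the gap is in the gas phase serves as the estimate in the conductor-like model of acetonitrile, and 1.5 kcal/mol is what eight of ten keep within; a single barrier moves further, though by less than twice as much: 0.9 kcal/mol in the median against 0.7 kcal/mol; the 1.5 kcal/mol comes from the spread of the gaps' moves and holds nothing of the error of the continuum model.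

This pair's own move of the gap, 2.1 kcal/mol, lies beyond the 1.5 kcal/mol of eight in ten; and an order that cannot be called in the gas phase is called in the conductor-like model of acetonitrile: the lower barrier is the methyl member's.

How often such an estimate holds was counted on some computed cases of the class; for further cases it may hold less often.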